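Start with the ring in which the bonds change: five reacting atoms at the saddle point of `COC/[C:8](C)=[S+:7]/[O-:6].C[C:9]#[C:1]Br>>COC[C@@:8]1(C)[S:7][O:6][C:9](C)=[C:1]1Br`. Go round it with me: C8, S7, O6, C9, C1. What do you see on the left? C8 carries a methyl group and a methoxymethyl group and is double-bonded to S7, which bears the formal positive charge, and S7 is joined to O6, which bears the formal negative charge. The partner is a triple bond, C1-C9, with bromine on C1 and a methyl group on C9.

The step drawn here, read from left to right, is a 1,3-dipolar cycloaddition of a sulfine (a thiocarbonyl oxide) to an alkyne.

What has to change? Two bonds form, C8-C1 and O6-C9. C8-S7 drops to a single bond, and C1-C9 is drawn as a double bond on the right.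

The saddle point and the minima on both sides were optimised at B3LYP-D3(BJ)/def2-SVP, and every other level you meet here is a single point on those geometries. So you have two questions to keep in mind. How high is this barrier at each level? And how far does each number lie from the one at the level of the optimisation?

Fix the convention now: barriers are counted from the separated molecules; unless something else is named they are given in electronic energy, in the gas phase, at B3LYP-D3(BJ)/def2-SVP. On that footing the calculation gives a barrier of 11.9 kcal/mol in electronic energy above the separated molecules at B3LYP-D3(BJ)/def2-SVP in the gas phase. What about the other levels? Take one functional with its two basis sets. Next comes a barrier of 12.4 kcal/mol in electronic energy above the separated molecules at PBE0-D3(BJ)/def2-SVP//B3LYP-D3(BJ)/def2-SVP in the gas phase. Its partner on the other basis set yields a barrier of 20.3 kcal/mol in electronic energy above the separated molecules at PBE0-D3(BJ)/def2-TZVP//B3LYP-D3(BJ)/def2-SVP in the gas phase. Now a new name on def2-SVP again: here you find a barrier of 17.9 kcal/mol in electronic energy above the separated molecules at ωB97X-D/def2-SVP//B3LYP-D3(BJ)/def2-SVP in the gas phase. Last on your list stands a barrier of 15.1 kcal/mol in electronic energy above the separated molecules at M06-2X/6-31G(d)//B3LYP-D3(BJ)/def2-SVP in the gas phase.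

Now the two sides of the reaction. Where does the product lie? The level of the optimisation returns a reaction energy of -67.3 kcal/mol in electronic energy between the separate, relaxed molecules of the two sides at B3LYP-D3(BJ)/def2-SVP in the gas phase. The first single point gives a reaction energy of -73.6 kcal/mol in electronic energy between the separate, relaxed molecules of the two sides at PBE0-D3(BJ)/def2-SVP//B3LYP-D3(BJ)/def2-SVP in the gas phase. The second gives a reaction energy of -56.4 kcal/mol in electronic energy between the separate, relaxed molecules of the two sides at PBE0-D3(BJ)/def2-TZVP//B3LYP-D3(BJ)/def2-SVP in the gas phase. The third has a reaction energy of -70.6 kcal/mol in electronic energy between the separate, relaxed molecules of the two sides at ωB97X-D/def2-SVP//B3LYP-D3(BJ)/def2-SVP in the gas phase. The fourth has a reaction energy of -72.1 kcal/mol in electronic energy between the separate, relaxed molecules of the two sides at M06-2X/6-31G(d)//B3LYP-D3(BJ)/def2-SVP in the gas phase.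

Back to the barrier, level by level, in the same order. What separates each single point from the level of the optimisation? For the first, set against B3LYP-D3(BJ)/def2-SVP, PBE0-D3(BJ)/def2-SVP//B3LYP-D3(BJ)/def2-SVP moves the barrier, counted from the separated molecules, by 0.5 kcal/mol, which counts as about the same, both in electronic energy in the gas phase. For the second, set against B3LYP-D3(BJ)/def2-SVP, PBE0-D3(BJ)/def2-TZVP//B3LYP-D3(BJ)/def2-SVP raises the barrier, counted from the separated molecules, by 8.5 kcal/mol, both in electronic energy in the gas phase. For the third, set against B3LYP-D3(BJ)/def2-SVP, ωB97X-D/def2-SVP//B3LYP-D3(BJ)/def2-SVP raises the barrier, counted from the separated molecules, by 6.1 kcal/mol, both in electronic energy in the gas phase. And for the fourth, set against B3LYP-D3(BJ)/def2-SVP, M06-2X/6-31G(d)//B3LYP-D3(BJ)/def2-SVP raises the barrier, counted from the separated molecules, by 3.2 kcal/mol, both in electronic energy in the gas phase.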